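On seeing `CO/[C:6](=[CH:3]/[CH:8]=[N:2]/C)[CH3:4]>>CO[C:6](/[CH:3]=[CH:8]\[NH:2]C)=[CH2:4]`, the forecaster thought of a cyclic passage of one hydrogen from the methyl carbon C4 to the imine nitrogen N2. As drawn, from left to right, this step is a [1,5] sigmatropic shift of hydrogen from a methyl group, cis to the imine carbon and facing the lone pair of nitrogen, to the nitrogen of a 1-azadiene, giving a dienamine. The chain can be read off the drawing atom by atom. C4 is attached to C6, and C6 also carries the methoxy group. C6 is doubly bonded to C3, C3 is singly bonded to C8, and C8 is doubly bonded to N2, which bears a methyl group. H4 starts on C4 and ends on N2: H4-C4 breaks and H4-N2 forms. The double bonds move one position along the chain. C4-C6 rises to a double bond and C3-C8 rises to a double bond, while C6-C3 drops to a single bond and C8-N2 drops to a single bond. The methoxy group stays on C6 and the methyl group stays on N2. C4 carries three hydrogens in the reactant and two in the product, where it is the methylene end of the chain. N2 carries no hydrogen in the reactant and one in the product. C3 and C8 each carry one hydrogen on both sides of the reaction, and C6 carries none. The drawing settles which bonds change; it leaves open what the change costs and how far each bond has come at the saddle point.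

The forecaster reasoned that the methoxy group on C6 would help spread the charge developing at the transition state. The forecaster argued that a strong methyl carbon-hydrogen bond would still have to stretch considerably. It reasoned that the chain would have to bend into a compact geometry as well. The forecaster inferred its figure for the barrier from these costs. The hydrogen was expected to stand roughly midway between C4 and N2. The forecaster reasoned that the carbon-hydrogen distance would exceed the nitrogen-hydrogen distance at equal progress, because a nitrogen-hydrogen bond should be intrinsically shorter. It guessed one distance for each of these bonds. The forecaster concluded that the transition state would be central.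

What does the step cost? Energies are given in electronic energy at ωB97M-V/def2-TZVP//B3LYP-D3(BJ)/def2-SVP in the gas phase and a barrier is counted from the minimum at the reactant end of the path, unless something else is named. An opening question concerns the surrounding medium: the barrier, counted from the reactant at its lowest located minimum, rises by 1.2 kcal/mol on the way from the gas phase into a conductor-like polarizable continuum model of acetonitrile, at B3LYP-D3(BJ)/def2-SVP, in electronic energy. The barrier, counted from the reactant at its lowest located minimum, moves by 0.7 kcal/mol on the way from the gas phase into a conductor-like polarizable continuum model of toluene, at B3LYP-D3(BJ)/def2-SVP, in electronic energy: the two values count as about the same. The climb itself depends on the method. On the geometries optimised at B3LYP-D3(BJ)/def2-SVP, the saddle point's and those of the minima on both sides, the barrier in electronic energy above the minimum at the reactant end of the path in the gas phase comes to 25.4 kcal/mol at B3LYP-D3(BJ)/def2-SVP, 29.4 kcal/mol at B3LYP/6-31G(d), 26.9 kcal/mol at B3LYP-D3(BJ)/def2-TZVP, 23.5 kcal/mol at PBE0-D3(BJ)/def2-SVP and 28.9 kcal/mol at ωB97M-V/def2-TZVP. The blind forecast of 33.0 kcal/mol for the barrier in electronic energy above the minimum at the reactant end of the path at ωB97M-V/def2-TZVP//B3LYP-D3(BJ)/def2-SVP in the gas phase lies 4.1 kcal/mol over the calculated value. The overall balance of the step is an 8.4 kcal/mol reaction energy in electronic energy between the minima at the two ends of the path at ωB97M-V/def2-TZVP//B3LYP-D3(BJ)/def2-SVP in the gas phase.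

How far has the hydrogen travelled at the saddle point? The departing hydrogen starts out with H4-C4 at 1.10 Å at the reactant end of the path. Along the path this distance reaches H4-C4 at 1.43 Å at the transition state. The forecast of 1.40 Å for H4-C4 is 0.03 Å shorter than the calculated value and counts as a hit. On the receiving side, the finished bond is H4-N2 at 1.02 Å at the product end of the path. On the way there the distance comes to H4-N2 at 1.29 Å at the transition state. The forecast of 1.33 Å for H4-N2 is 0.04 Å longer than the calculated value and counts as a hit.

Distances are one measure and electron sharing is another. By bond order is meant the Wiberg bond order in the IAO basis, by charge the IAO charge, at B3LYP-D3(BJ)/def2-SVP. The saddle point carries H4-N2 with a bond order of 0.47 at the transition state and H4-C4 with a bond order of 0.42. Along the chain stand C4-C6 with a bond order of 1.29 and C3-C8 with a bond order of 1.35. Beside them stand C6-C3 with a bond order of 1.36 and C8-N2 with a bond order of 1.53. In terms of progress, H4-C4 has made 56% of its change in bond order, and H4-N2 has made 53% of its change in bond order. At the transition state, H4-C4 and H4-N2 are about equally far along. The two forming and breaking bonds have made 54% of their change in bond order on average at the transition state. Along the path the bonds change in one stage. On the position of the saddle point along the path, the blind forecast that the transition state would be central holds: the saddle point is central.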